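The account starts from the drawn structures: `NC(=O)/[CH:2]=[CH:5]/COC/[CH:3]=[CH:4]/[CH:7]=[CH2:8]>>NC(=O)[C@H:2]1[CH2:8][CH:7]=[CH:4][C@H:3]2COC[C@@H:5]21`. The step drawn here, read from left to right, is an intramolecular Diels-Alder reaction. The reactant is an open chain with a primary amide group at one end and a terminal methylene at the other. On the alkene C2-C5, C2 carries the amide group, C5 carries a methylene of the ether tether, and each of these two carbons has one hydrogen. The diene runs C3, C4, C7, C8: C3 carries the other methylene of that tether, C4 and C7 each carry one hydrogen, and C8 is the methylene end with two hydrogens. Three atoms, methylene, oxygen and methylene, link C5 to C3. As drawn, the substituents on the C2-C5 double bond lie on opposite sides, and those on the C3-C4 double bond do too. Two bonds form. The bond C8-C2 forms between the methylene end of the diene and the carbon bearing the amide group, and the bond C3-C5 forms between the two carbons bearing the tether. Four drawn bonds change their order: C2-C5, C8-C7 and C4-C3 each drop to a single bond, and C7-C4 rises to a double bond. The product is bicyclic. A new six-membered carbocycle of C2, C8, C7, C4, C3 and C5 holds its sole carbon-carbon double bond at C7-C4, and a new five-membered ring of C3, C5, the two tether methylenes and the oxygen shares the C3-C5 bond with it. C2 now bears the amide group on a saturated ring carbon, and C2, C3 and C5 are drawn with defined configuration. Counted from the reactant at its lowest located minimum: electronic energies, gas phase, geometries from B3LYP-D3(BJ)/def2-SVP throughout. From M06-2X/def2-TZVP to ωB97M-V/def2-TZVP this step's barrier goes from 22.7 kcal/mol to 23.0 kcal/mol: by +0.3 kcal/mol. Over 329 steps of the class, computed alike, that change has a median of +0.2 kcal/mol; its middle eight tenths run from -0.2 kcal/mol to +0.7 kcal/mol: this step lies inside that span. The class's median move, +0.2 kcal/mol, is small: what counts on a next step of this class computed alike is the allowance: the barrier at M06-2X/def2-TZVP with the median added came within 0.5 kcal/mol of the barrier at ωB97M-V/def2-TZVP in eight of ten or more of these steps. This step's own sum, 22.9 kcal/mol, misses its barrier at ωB97M-V/def2-TZVP by 0.1 kcal/mol: within the allowance.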